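`C/[CH:1]=[CH:9]/[CH:4]=[CH2:7].COCC[CH:6]=[O:8]`

A methyl group sits on C1, one end of the diene, and C7 at the other end is a bare methylene, as the drawing shows: `C/[CH:1]=[CH:9]/[CH:4]=[CH2:7].COCC[CH:6]=[O:8]>>COCC[C@@H:6]1[C@H:1](C)[CH:9]=[CH:4][CH2:7][O:8]1`. The aldehyde carbon C6 carries a methoxyethyl chain. Two bonds form, C1-C6 and C7-O8, and they close a ring of six atoms in the product. C9-C4 rises to a double bond, while C1-C9, C4-C7 and C6-O8 each drops to a single bond. As drawn, from left to right, this step is a hetero-Diels-Alder reaction of a diene with a heterodienophile. The transition state is endo, with the reacting atoms in a ring of six.

The forecaster reasoned that the aldehyde was only weakly activated. It reasoned that the ether oxygen stood too far off to conjugate. The forecaster thought the methyl group on C1 would hinder the carbon forming the new bond. A carbonyl partner in an uncatalysed thermal addition should be sluggish, and the forecaster judged that the barrier would sit clearly above that of an all-carbon case. For the overall energy, the forecaster reasoned that two pi bonds would be traded for two sigma bonds. It expected the loss of the strong carbon-oxygen pi bond to leave the step considerably less downhill than the all-carbon analogue.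

The question now is how high the climb stands. What follows is electronic energy at ωB97M-V/def2-TZVP on geometries from B3LYP-D3(BJ)/def2-SVP in the gas phase, with each barrier counted from the separated molecules, wherever nothing else is named. The climb comes out as a 28.2 kcal/mol barrier in electronic energy above the separated molecules at ωB97M-V/def2-TZVP//B3LYP-D3(BJ)/def2-SVP in the gas phase. The blind forecast of 28.0 kcal/mol for the barrier in electronic energy above the separated molecules at ωB97M-V/def2-TZVP//B3LYP-D3(BJ)/def2-SVP in the gas phase proved 0.2 kcal/mol too low, which counts as a hit.

One saddle point carries several figures, and a chemist quoting a barrier names which one. Next on the ladder comes a 30.7 kcal/mol barrier in electronic energy with zero-point energy above the separated molecules at ωB97M-V/def2-TZVP//B3LYP-D3(BJ)/def2-SVP in the gas phase. The enthalpy of activation is the heat content of the saddle point minus that of the starting molecules, with vibrational and thermal terms included. Enthalpy comes to a 29.6 kcal/mol barrier in enthalpy above the separated molecules at ωB97M-V/def2-TZVP//B3LYP-D3(BJ)/def2-SVP in the gas phase. Free energy brings a 43.8 kcal/mol barrier in free energy (harmonic, 1 atm) above the separated molecules at ωB97M-V/def2-TZVP//B3LYP-D3(BJ)/def2-SVP in the gas phase. The low-mode treatment gives a 44.6 kcal/mol barrier in free energy (low modes after Grimme, 1 atm) above the separated molecules at ωB97M-V/def2-TZVP//B3LYP-D3(BJ)/def2-SVP in the gas phase. The other standard state gives a 41.9 kcal/mol barrier in free energy (harmonic, 1 M) above the separated molecules at ωB97M-V/def2-TZVP//B3LYP-D3(BJ)/def2-SVP in the gas phase. Both changes at once give a 42.7 kcal/mol barrier in free energy (low modes after Grimme, 1 M) above the separated molecules at ωB97M-V/def2-TZVP//B3LYP-D3(BJ)/def2-SVP in the gas phase.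

The complex of the two partners is a second place to start the count. From there the climb is a 27.8 kcal/mol barrier in electronic energy above the complex of the two partners at ωB97M-V/def2-TZVP//B3LYP-D3(BJ)/def2-SVP in the gas phase. Free energy from that same start gives a 32.8 kcal/mol barrier in free energy (harmonic, 1 atm) above the complex of the two partners at ωB97M-V/def2-TZVP//B3LYP-D3(BJ)/def2-SVP in the gas phase. The geometry step has its own gap between the two starting points. Counted from the complex of the two partners the barrier in electronic energy at B3LYP-D3(BJ)/def2-SVP in the gas phase is 1.4 kcal/mol higher than counted from the separated molecules. One caution: in a basis of this size each partner borrows the other's basis functions once the two are close, which lowers the complex and the transition state by a few kcal/mol against the separated molecules (basis-set superposition).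

Now for where the step leads. The path has a reaction energy of -22.6 kcal/mol in electronic energy between the minima at the two ends of the path at ωB97M-V/def2-TZVP//B3LYP-D3(BJ)/def2-SVP in the gas phase. The geometry step gives a reaction energy of -19.5 kcal/mol in electronic energy between the minima at the two ends of the path at B3LYP-D3(BJ)/def2-SVP in the gas phase. The two sides show a reaction energy of -26.1 kcal/mol in electronic energy between the separate, relaxed molecules of the two sides at ωB97M-V/def2-TZVP//B3LYP-D3(BJ)/def2-SVP in the gas phase. The blind forecast of -17.0 kcal/mol for the reaction energy in electronic energy between the separate, relaxed molecules of the two sides at ωB97M-V/def2-TZVP//B3LYP-D3(BJ)/def2-SVP in the gas phase proved 9.1 kcal/mol too high.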